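`CO[C:8]1=[CH:6][CH:7]=[CH:4]C1.C[N:5]=[O:1]`

Let us draw the ring of atoms in which the bonds change: O1, N5, C4, C7, C6, C8, and back to O1. At the saddle point these reacting atoms form a ring of six, and the approach is endo. The diene `CO[C:8]1=[CH:6][CH:7]=[CH:4]C1` brings the four carbons. C8 carries the methoxy group, C4 is the other end of the diene, and C6 and C7 lie between them. The nitroso compound `C[N:5]=[O:1]` brings N5, with its methyl group, and O1.

From the drawing we read the changes. C4-N5 forms and C8-O1 forms, and that gives the bicyclic product `CO[C@@:8]12[CH:6]=[CH:7][C@@H:4](C1)[N:5](C)[O:1]2`. C4-C7 drops to a single bond, C6-C8 drops to a single bond, and N5-O1 drops to a single bond. C7-C6 rises to a double bond. Nitrogen ends on the unsubstituted carbon, oxygen on the carbon that already bears an oxygen.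

How high is the barrier of this step? And how does the number depend on the level that we name beside it? We need a convention before any energy goes on the board: the level is B3LYP-D3(BJ)/def2-SVP in the gas phase and the energies are given in electronic energy, unless something else is named; a barrier is counted from the separated molecules. The saddle point and the minima on both sides are optimised there, and every other level is a single point on those structures.

At the geometry's own level we write down a barrier in electronic energy above the separated molecules at B3LYP-D3(BJ)/def2-SVP in the gas phase that comes to 1.7 kcal/mol. For the other side of the step the calculation gives a -19.1 kcal/mol reaction energy in electronic energy between the separate, relaxed molecules of the two sides at B3LYP-D3(BJ)/def2-SVP in the gas phase.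

Now we keep the basis set and take away the D3 term. What does the barrier become? Set against B3LYP-D3(BJ)/def2-SVP, B3LYP/def2-SVP//B3LYP-D3(BJ)/def2-SVP raises the barrier, counted from the separated molecules, by 6.7 kcal/mol, both in electronic energy in the gas phase. The value on the board is then a barrier in electronic energy above the separated molecules at B3LYP/def2-SVP//B3LYP-D3(BJ)/def2-SVP in the gas phase that comes to 8.4 kcal/mol.

Next, again with the D3 term left out, comes the Pople basis set. Set against B3LYP-D3(BJ)/def2-SVP, B3LYP/6-31G(d)//B3LYP-D3(BJ)/def2-SVP raises the barrier, counted from the separated molecules, by 6.0 kcal/mol, both in electronic energy in the gas phase. Beside it we note a barrier in electronic energy above the separated molecules at B3LYP/6-31G(d)//B3LYP-D3(BJ)/def2-SVP in the gas phase that comes to 7.7 kcal/mol.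

We return to the D3 term and change the basis set alone. Set against B3LYP-D3(BJ)/def2-SVP, B3LYP-D3(BJ)/def2-TZVP//B3LYP-D3(BJ)/def2-SVP raises the barrier, counted from the separated molecules, by 4.0 kcal/mol, both in electronic energy in the gas phase. We find a barrier in electronic energy above the separated molecules at B3LYP-D3(BJ)/def2-TZVP//B3LYP-D3(BJ)/def2-SVP in the gas phase that comes to 5.8 kcal/mol, and with it a -12.9 kcal/mol reaction energy in electronic energy between the separate, relaxed molecules of the two sides at B3LYP-D3(BJ)/def2-TZVP//B3LYP-D3(BJ)/def2-SVP in the gas phase.

One level remains, with a different functional. Set against B3LYP-D3(BJ)/def2-SVP, ωB97X-D/def2-SVP//B3LYP-D3(BJ)/def2-SVP raises the barrier, counted from the separated molecules, by 5.3 kcal/mol, both in electronic energy in the gas phase. Outside that comparison, ωB97M-V/def2-TZVP, which benchmarks usually find more accurate, gives this step a barrier of 9.9 kcal/mol and a reaction energy of -20.7 kcal/mol on the same geometries.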